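`C[C:1](=O)[CH2:4]C[C:3]#[N:6]`

Look at the ring of four atoms in which the bonds change at the saddle point: C1, C4, C3 and N6. You start from `C[C:1](=O)[CH2:4]C[C:3]#[N:6]`, an open chain with an acetyl group at one end and a cyano group at the other. You finish at `C[C:1](=O)[N:6]=[C:3]1C[CH2:4]1`, where a three-membered carbon ring carries an exocyclic double bond to nitrogen, and that nitrogen holds the acetyl group. What has to happen? C4-C1 breaks, so the methylene carbon lets go of the carbonyl carbon. C4-C3 forms, and the small carbon ring closes. C1-N6 forms, so the acetyl group lands on nitrogen. C3-N6, drawn triple in the nitrile, is drawn double in the product.

The structures of the saddle point and of the minima on both sides were optimised at B3LYP-D3(BJ)/def2-SVP, in the gas phase. Two questions are open. How high is the climb to that four-atom arrangement? And how does the number change when you evaluate the same structures at the other levels?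

You need a convention for what comes next: energies are given in electronic energy at B3LYP-D3(BJ)/def2-SVP in the gas phase, unless something else is named, and a barrier is counted from the minimum at the reactant end of the path.

Take the shifts before the barriers. What does the dispersion term do? You learn that at B3LYP-D3(BJ)/def2-SVP, in electronic energy, the D3(BJ) dispersion term moves the barrier, counted from the minimum at the reactant end of the path, by 1.0 kcal/mol, which counts as about the same. And what happens when both the functional and the basis set are exchanged? Here going from B3LYP-D3(BJ)/def2-SVP to ωB97M-V/def2-TZVP//B3LYP-D3(BJ)/def2-SVP, in electronic energy in the gas phase, raises the barrier, counted from the minimum at the reactant end of the path, by 1.7 kcal/mol.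

Now the barriers themselves, level by level: keeping the structures of the saddle point and of the minima on both sides as B3LYP-D3(BJ)/def2-SVP gave them, the barrier in electronic energy above the minimum at the reactant end of the path in the gas phase is 88.5 kcal/mol at B3LYP-D3(BJ)/def2-SVP, 89.5 kcal/mol at B3LYP/def2-SVP and 90.2 kcal/mol at ωB97M-V/def2-TZVP.

That leaves the energy difference between the two ends of the path. At the geometry's own level you find a reaction energy of 30.6 kcal/mol in electronic energy between the minima at the two ends of the path at B3LYP-D3(BJ)/def2-SVP in the gas phase. With the dispersion term left out, the result is a reaction energy of 29.9 kcal/mol in electronic energy between the minima at the two ends of the path at B3LYP/def2-SVP//B3LYP-D3(BJ)/def2-SVP in the gas phase. The third level yields a reaction energy of 33.3 kcal/mol in electronic energy between the minima at the two ends of the path at ωB97M-V/def2-TZVP//B3LYP-D3(BJ)/def2-SVP in the gas phase.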